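The forecaster thought of one question on seeing these structures: which end of the dipole should meet which end of the alkene. I set the step down as drawn: `COC(=O)C[N+:9](=[CH2:4])[O-:2].C1C[CH:6]=[CH:8]O1>>COC(=O)C[N:9]1[CH2:4][C@H:8]2OCC[C@H:6]2[O:2]1`. As drawn, from left to right, this step is a 1,3-dipolar cycloaddition of a nitrone to an alkene. Partner A is `[CH2:4]=[N+:9]([O-:2])CC(=O)OC`, which bears O2, C4 and N9, and partner B is `[CH:6]1=[CH:8]OCC1`, which bears C6 and C8.

I read the drawing myself before going on. C4 is joined to N9 by a double bond. N9 bears a positive charge and O2 a negative one. The ester group hangs on a methylene arm at N9. C8 carries the ring oxygen of the alkene, and C6 is the other alkene carbon. Two bonds form: C4-C8 and O2-C6. C4-N9 drops to a single bond, and C8-C6 drops to a single bond. The new ring holds N9, C4, C8, C6 and O2, five atoms, and it shares C8 and C6 with the five-membered oxygen ring. The path in question is the endo one. I commit to that reading.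

Now the forecaster's reasoning. The forecaster judged C6 to be the nucleophilic carbon of the alkene. It thought C8 the carbon that would carry positive charge. It reasoned that C4 would be the electrophilic end of the dipole and O2 the nucleophilic end. The forecaster concluded that pairing C4 with C8 and O2 with C6 would put like with like. It expected neither new bond to gain from a strong push of charge. The forecaster argued that this weak polarization would raise the barrier. It expected the two new bonds to be alike in length, with the carbon-carbon bond the shorter of the two. The forecaster pictured a central transition state.

I turn to the calculation. The path runs in one stage. One convention comes ahead of any energy: unless something else is named, barriers are counted from the complex of the two partners and given in electronic energy with zero-point energy, in the gas phase, at ωB97M-V/def2-TZVP//B3LYP-D3(BJ)/def2-SVP. On the geometries optimised at B3LYP-D3(BJ)/def2-SVP, the saddle point's and those of the minima on both sides, the barrier in electronic energy with zero-point energy above the complex of the two partners in the gas phase comes to 19.3 kcal/mol at B3LYP-D3(BJ)/def2-SVP, 20.2 kcal/mol at M06-2X/6-31G(d), 22.4 kcal/mol at M06-2X/def2-TZVP, 17.7 kcal/mol at PBE0-D3(BJ)/def2-SVP and 21.9 kcal/mol at ωB97M-V/def2-TZVP. The blind forecast of 15.5 kcal/mol for the barrier in electronic energy with zero-point energy above the complex of the two partners at ωB97M-V/def2-TZVP//B3LYP-D3(BJ)/def2-SVP in the gas phase proved 6.4 kcal/mol too low. The whole step ends at a reaction energy of -28.4 kcal/mol in electronic energy with zero-point energy between the minima at the two ends of the path at ωB97M-V/def2-TZVP//B3LYP-D3(BJ)/def2-SVP in the gas phase. The medium comes next. The barrier, counted from the separated molecules, rises by 3.6 kcal/mol on the way from the gas phase into the SMD (solvation model based on density) continuum model of acetonitrile, at B3LYP-D3(BJ)/def2-SVP, in electronic energy.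

Now the geometry, one new bond at a time. I fix the end point of the carbon-carbon bond: the path closes with C4-C8 at 1.52 Å at the product end of the path. At the saddle point the optimised structure has C4-C8 at 2.14 Å at the transition state. The forecast of 2.18 Å for C4-C8 proved 0.04 Å too long, which counts as a hit. I do the same for the carbon-oxygen bond, and the path closes with O2-C6 at 1.43 Å at the product end of the path. The saddle point has O2-C6 at 2.20 Å at the transition state. The forecast of 2.28 Å for O2-C6 proved 0.08 Å too long, which counts as a hit.

Next, the frontier orbitals. The gap from the HOMO of partner B to the LUMO of partner A at B3LYP-D3(BJ)/def2-SVP, 5.1 eV, is smaller than the gap from the HOMO of partner A to the LUMO of partner B at B3LYP-D3(BJ)/def2-SVP, 6.9 eV. What moves between the partners? The charges are IAO charges and the bond orders are of Wiberg's kind, in the IAO basis, at B3LYP-D3(BJ)/def2-SVP. In these terms, partner B has given up 0.04 e of charge at the transition state, and partner A has taken up 0.04 e of charge at the transition state.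

How far have the bonds come? The new bonds stand at C4-C8 with a bond order of 0.40 at the transition state and O2-C6 with a bond order of 0.31. The bonds of the starting framework stand at C4-N9 with a bond order of 1.34, C8-C6 with a bond order of 1.47 and N9-O2 with a bond order of 1.22. Measured along the way, C4-C8 has covered 40% of the way to its product bond order, and O2-C6 has covered 33% of the way to its product bond order. The two forming bonds have made 37% of their change in bond order on average. The blind forecast that the transition state would be central does not hold: this is an early transition state.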